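A: The ring in `CO[C:1]1=[N:9][C@@H:6](c2ccc(C#N)cc2)[CH2:4]1` has four atoms. A methoxy group sits on C1, which is doubly bonded to N9. A phenyl ring carrying a cyano group sits on C6, along with one hydrogen, and C4 is a methylene carrying two hydrogens.

B: And where does the drawing go from there?

A: The whole change is `CO[C:1]1=[N:9][C@@H:6](c2ccc(C#N)cc2)[CH2:4]1>>CO[C:1](/[N:9]=[CH:6]\c1ccc(C#N)cc1)=[CH2:4]`.

A: As drawn, from left to right, this step is a four-electron ring opening of a 1-azetine.

B: Which bonds have to change?

A: C4-C6 breaks. C4-C1 rises to a double bond, N9-C6 rises to a double bond, and C1-N9 drops to a single bond. One bond breaks and three change their order.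

B: The methoxy group stays on C1 and the aryl ring stays on C6, then, and each of these carbons ends up in a double bond. What is open is the shape of the saddle point. How long is the breaking bond there? How far have the other three bonds moved by then? And which way does charge shift between the two carbons that part?

A: Take the breaking bond. The calculated path takes it from a C4-C6 distance of 1.57 Å at the reactant end of the path to a C4-C6 distance of 2.23 Å at the transition state.

B: And in terms of bond order?

A: Here the charges are IAO charges and the bond orders are of Wiberg's kind, in the IAO basis, at B3LYP-D3(BJ)/def2-SVP. C4-C6 has made 52% of its change in bond order at the transition state, with a bond order of 0.49 for C4-C6. The other three bonds stand at a bond order of 1.26 for C4-C1, a bond order of 1.31 for N9-C6 and a bond order of 1.46 for C1-N9.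

B: Where does that put the saddle point between the two ends? Is there one stage or more?

A: The saddle point is central, and along the path the bonds change in one stage.

B: Now the charges on the two carbons that part.

A: The methylene end has a charge of -0.29 e on C4 at the reactant end of the path and a charge of -0.37 e on C4 at the transition state. The aryl-bearing end has a charge of 0.02 e on C6 at the reactant end of the path and a charge of 0.07 e on C6 at the transition state.

B: How high is the climb?

A: For the energies, energies are given in electronic energy at ωB97M-V/def2-TZVP//B3LYP-D3(BJ)/def2-SVP in the gas phase, unless something else is named, and a barrier is counted from the minimum at the reactant end of the path. The climb comes out as a 42.5 kcal/mol barrier in electronic energy above the minimum at the reactant end of the path at ωB97M-V/def2-TZVP//B3LYP-D3(BJ)/def2-SVP in the gas phase.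

B: And where does the step end?

A: The open chain `C=C(/N=C\c1ccc(C#N)cc1)OC` stands at the end of the path, with a reaction energy of 11.7 kcal/mol in electronic energy between the minima at the two ends of the path at ωB97M-V/def2-TZVP//B3LYP-D3(BJ)/def2-SVP in the gas phase.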